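How high is the barrier of this step, and what do I allow for on the next one of its kind?

Start with what sits at the reacting atoms in the drawing: `CCOC(=O)[C:8]#[N+:3][O-:7].CO[C:4]#[CH:1]>>CCOC(=O)[c:8]1[n:3][o:7][cH:1][c:4]1OC`. The step drawn here, read from left to right, is a 1,3-dipolar cycloaddition of a nitrile oxide to an alkyne. The nitrile oxide carries an ethyl ester group on its carbon, C8, attached through the carbonyl carbon. C8 is triple-bonded to N3, which bears the formal plus charge, and N3 is singly bonded to O7, which bears the formal minus charge. The alkyne is methoxyacetylene: C4 carries the methoxy group and C1 carries a hydrogen. Two bonds form. C8-C4 joins the two substituted carbons, and O7-C1 joins the oxygen to the hydrogen-bearing alkyne carbon. C8-N3 and C4-C1 are triple bonds in the reactants and double bonds in a Kekulé drawing of the product. New in the product is an uncharged isoxazole ring of five atoms, with the ester group on C8, the methoxy group on C4 and a hydrogen on C1.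

Electronic energies in the gas phase, barriers from the separated molecules; both levels on geometries from B3LYP-D3(BJ)/def2-SVP. 11.7 kcal/mol at B3LYP-D3(BJ)/def2-SVP, 14.5 kcal/mol at B3LYP-D3(BJ)/def2-TZVP: this step's barrier moves by +2.8 kcal/mol between the two. Among the 138 steps of its class computed alike the median move is +2.8 kcal/mol; between +2.1 kcal/mol and +3.7 kcal/mol lie eight of ten: this step lies inside that span. Take the barrier at B3LYP-D3(BJ)/def2-SVP of a next step computed alike and add the median of its class; the barrier at B3LYP-D3(BJ)/def2-TZVP should lie within 0.9 kcal/mol of that: it held in eight of ten or more of these steps. Left as it stands, this step's 11.7 kcal/mol at B3LYP-D3(BJ)/def2-SVP lies 2.8 kcal/mol from its barrier at B3LYP-D3(BJ)/def2-TZVP; the class's median added gives a sum of 14.5 kcal/mol, 0.0 kcal/mol away: within the allowance. The 138 steps counted do not include this step.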